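I start from the drawing: `C[C:9](N)(C[CH:8]=[CH2:6])[CH2:7][OH:4]>>C[C:9]1(N)C[CH:8]1[CH3:6].[O:4]=[CH2:7]`.

Two bonds have to form, C6-H4 and C9-C8. Two have to break, O4-H4 and C9-C7. C7-O4 rises to a double bond, and C8-C6 drops to a single bond. Now I walk through the atoms. H4 leaves O4 and lands on C6, the methylene end of the alkene. C6 becomes a methyl group. C7 parts from C9 and departs with O4 as `[CH2:7]=[O:4]`. C9 keeps its methyl group and its amino group and binds C8 in place of C7. C9, C8 and the methylene between them close a ring of three carbons, and that gives `[CH3:6][CH:8]1C[C:9]1(C)N`. All six changes belong to the same step. At the saddle point the reacting atoms H4, O4, C7, C9, C8 and C6 form a ring of six atoms.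

Next I pin down the structures. The saddle point and the minima on both sides were optimised at B3LYP-D3(BJ)/def2-SVP in the gas phase. B3LYP/def2-SVP, M06-2X/def2-TZVP and ωB97M-V/def2-TZVP are single points on those structures.

I have three questions. What does the dispersion term do to the barrier? What does each change of level do to it? How high is the barrier at each level? I leave these open for now and take them in turn.

Energies are given in electronic energy at B3LYP-D3(BJ)/def2-SVP in the gas phase, unless something else is named, and a barrier is counted from the minimum at the reactant end of the path.

I take the dispersion term on its own. At B3LYP-D3(BJ)/def2-SVP, in electronic energy, the D3(BJ) dispersion term lowers the barrier, counted from the minimum at the reactant end of the path, by 1.3 kcal/mol.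

Now I turn to the next level. Going from B3LYP-D3(BJ)/def2-SVP to M06-2X/def2-TZVP//B3LYP-D3(BJ)/def2-SVP, in electronic energy in the gas phase, raises the barrier, counted from the minimum at the reactant end of the path, by 7.5 kcal/mol.

The remaining level comes next. Going from B3LYP-D3(BJ)/def2-SVP to ωB97M-V/def2-TZVP//B3LYP-D3(BJ)/def2-SVP, in electronic energy in the gas phase, raises the barrier, counted from the minimum at the reactant end of the path, by 7.7 kcal/mol.

Those are the shifts. I still owe the barriers themselves, and I keep the same order. Keeping the structures of the saddle point and of the minima on both sides as B3LYP-D3(BJ)/def2-SVP gave them, the barrier in electronic energy above the minimum at the reactant end of the path in the gas phase is 70.6 kcal/mol at B3LYP-D3(BJ)/def2-SVP, 72.0 kcal/mol at B3LYP/def2-SVP, 78.2 kcal/mol at M06-2X/def2-TZVP and 78.4 kcal/mol at ωB97M-V/def2-TZVP.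

One thing is left, the energy between the two ends of the path. I write down a reaction energy of 19.1 kcal/mol in electronic energy between the minima at the two ends of the path at B3LYP-D3(BJ)/def2-SVP in the gas phase. Beside it goes a reaction energy of 17.2 kcal/mol in electronic energy between the minima at the two ends of the path at B3LYP/def2-SVP//B3LYP-D3(BJ)/def2-SVP in the gas phase. Then comes a reaction energy of 19.8 kcal/mol in electronic energy between the minima at the two ends of the path at M06-2X/def2-TZVP//B3LYP-D3(BJ)/def2-SVP in the gas phase. I close with a reaction energy of 19.9 kcal/mol in electronic energy between the minima at the two ends of the path at ωB97M-V/def2-TZVP//B3LYP-D3(BJ)/def2-SVP in the gas phase.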